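Start at the nitrile end of the drawing: `N#CC[C@@H:1](n1cc(Nc2ncnc3[nH]ccc23)cn1)[CH:2]1[CH2:5][CH2:3][CH2:6][CH2:4][CH2:7]1`. The nitrile carbon hangs on a methylene, and that methylene joins C1, the stereocentre. C1 also holds a pyrazole through a ring nitrogen. The far side of that pyrazole carries an amine bridge to a pyrimidine ring fused with a pyrrole. The remaining carbon neighbour of C1 is C2, and from C2 the walk enters the moving part, the ring C2-C5-C3-C6-C4-C7. What happens here is a cyclohexane ring moving out of its chair. Every ring atom apart from C2 is a methylene, and C2 holds C1 as its sole substituent. The chair is the one in which C1 on C2 is equatorial. The ring sets out as a chair and finishes as a twist-boat. The nitrile arm and the pyrazole side ride along on C1 throughout. Both energies and geometries rest on a neural network potential, OrbMol v2.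

Working from the drawing alone, the forecaster saw a plain carbon ring with a branched, bulky substituent sitting equatorial at C2, well away from the axial hydrogens. Leaving the chair meant passing a half-chair-like region, and the forecaster charged that passage with eclipsed neighbouring hydrogens and angle strain, taking the parent ring as the baseline. An equatorial substituent was judged to change this only a little. If the ring twisted to keep C2 away from the flattened segment, C1 escaped most new eclipsing, though the gauche crowding against the hydrogens on C5 and C7 was thought to shift, and that pointed to a small increase over the parent. For the end state, the forecaster again began from the parent ring and let C1 take a pseudo-equatorial place, where it lost some of its ideal staggering. Flexible twisting around C1 and a pyrazole sitting a little nearer the ring pulled the other way, and the forecaster settled on near cancellation with a slight net penalty.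

On to what came out. The potential was fitted to ωB97M-V with def2-TZVPD. Now the path, point by point. Numbers mean gas-phase electronic energy, counted from the starting form. The ring makes a climb of 11.5 kcal/mol to the saddle point. The path started from one initial conformer. The guess for the barrier, 10.8 kcal/mol, lay 0.7 kcal/mol too low. The ring's puckering amplitude reads 0.59 Å in the transition state, against 0.57 Å in the chair and 0.79 Å in the twist-boat. The step ends 5.9 kcal/mol above its start. The guess for the end minus the start, 6.3 kcal/mol, was 0.4 kcal/mol too high. From there the ring faces a barrier of 5.6 kcal/mol for the way back. The inverted chair lies beyond this step and was not calculated.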